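In the step `COC(=O)Oc1cc[c:2]([O:7]/[C:3](C(F)(F)F)=[N:5]/C)cc1>>COC(=O)Oc1cc[c:2]([N:5](C)[C:3](C(F)(F)F)=[O:7])cc1`, the bond C2-N5 has to form and the bond C2-O7 has to break. As drawn, from left to right, this step is a Chapman rearrangement. C2 is a carbon of the benzene ring: on the left it carries O7, on the right N5, so the ring passes from the oxygen to the nitrogen of the same three-atom unit O7, C3, N5. The atoms of that unit change as well: O7-C3 rises to a double bond and C3-N5 drops to a single bond. C3 keeps its trifluoromethyl group, N5 keeps its methyl group, and the methyl carbonate group opposite C2 takes no part in the drawn change. The saddle point and the minima on both sides were optimised at B3LYP-D3(BJ)/def2-SVP in gas phase; every other level in this paragraph is a single point on those geometries. What does the step cost, what does it release, and how far do these two numbers differ from one level to the next? The level is B3LYP-D3(BJ)/def2-SVP in the gas phase and the energies are given in electronic energy, unless something else is named; a barrier is counted from the reactant at its lowest located minimum. On those structures the calculation arrives at a barrier of 44.2 kcal/mol in electronic energy above the reactant at its lowest located minimum at B3LYP-D3(BJ)/def2-SVP in the gas phase. The overall change from reactant to product carries a reaction energy of -21.9 kcal/mol in electronic energy between the separate, relaxed molecules of the two sides at B3LYP-D3(BJ)/def2-SVP in the gas phase. Two single points now keep the functional of the geometry's level and exchange the basis set alone. The first of them gives a barrier of 43.4 kcal/mol in electronic energy above the reactant at its lowest located minimum at B3LYP-D3(BJ)/6-31G(d)//B3LYP-D3(BJ)/def2-SVP in the gas phase. The step as a whole then stands at a reaction energy of -20.8 kcal/mol in electronic energy between the separate, relaxed molecules of the two sides at B3LYP-D3(BJ)/6-31G(d)//B3LYP-D3(BJ)/def2-SVP in the gas phase. In electronic energy in the gas phase, the change from B3LYP-D3(BJ)/def2-SVP to B3LYP-D3(BJ)/6-31G(d)//B3LYP-D3(BJ)/def2-SVP moves the barrier, counted from the reactant at its lowest located minimum, by 0.7 kcal/mol, which counts as about the same. The second basis set brings a barrier of 42.2 kcal/mol in electronic energy above the reactant at its lowest located minimum at B3LYP-D3(BJ)/def2-TZVP//B3LYP-D3(BJ)/def2-SVP in the gas phase. Across the whole step this single point has a reaction energy of -21.3 kcal/mol in electronic energy between the separate, relaxed molecules of the two sides at B3LYP-D3(BJ)/def2-TZVP//B3LYP-D3(BJ)/def2-SVP in the gas phase. In electronic energy in the gas phase, the change from B3LYP-D3(BJ)/def2-SVP to B3LYP-D3(BJ)/def2-TZVP//B3LYP-D3(BJ)/def2-SVP lowers the barrier, counted from the reactant at its lowest located minimum, by 1.9 kcal/mol. The two remaining levels exchange the functional and the basis set at once, still on the same geometries. How high does the saddle point stand there, and how far does that number lie from the one at the geometry's own level? One of them assigns the step a barrier of 47.7 kcal/mol in electronic energy above the reactant at its lowest located minimum at M06-2X/6-311+G(d,p)//B3LYP-D3(BJ)/def2-SVP in the gas phase. For reactant and product it returns a reaction energy of -21.5 kcal/mol in electronic energy between the separate, relaxed molecules of the two sides at M06-2X/6-311+G(d,p)//B3LYP-D3(BJ)/def2-SVP in the gas phase. In electronic energy in the gas phase, the change from B3LYP-D3(BJ)/def2-SVP to M06-2X/6-311+G(d,p)//B3LYP-D3(BJ)/def2-SVP raises the barrier, counted from the reactant at its lowest located minimum, by 3.5 kcal/mol. The other assigns a barrier of 44.2 kcal/mol in electronic energy above the reactant at its lowest located minimum at ωB97X-D/def2-TZVP//B3LYP-D3(BJ)/def2-SVP in the gas phase. Between the two sides it places a reaction energy of -22.6 kcal/mol in electronic energy between the separate, relaxed molecules of the two sides at ωB97X-D/def2-TZVP//B3LYP-D3(BJ)/def2-SVP in the gas phase. In electronic energy in the gas phase, the change from B3LYP-D3(BJ)/def2-SVP to ωB97X-D/def2-TZVP//B3LYP-D3(BJ)/def2-SVP moves the barrier, counted from the reactant at its lowest located minimum, by 0.0 kcal/mol, which counts as about the same.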